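The bonds to be broken in `C[c:6]1[n:4][n:2][n:5](-c2cccc(-c3ccccn3)c2)[n:8]1>>C[C:6]#[N+:8][N-:5]c1cccc(-c2ccccn2)c1.[N:4]#[N:2]` are C6-N4 and N5-N2, and the two whose order changes are C6-N8 and N2-N4. The step drawn here, read from left to right, is a loss of dinitrogen from a 2,5-disubstituted tetrazole to a nitrile imine. The reactant, `C[c:6]1[n:4][n:2][n:5](-c2cccc(-c3ccccn3)c2)[n:8]1`, is a tetrazole: a five-membered ring of one carbon and four nitrogens, running C6, N4, N2, N5, N8 and back to C6. Two of its ring atoms carry substituents. C6 bears a methyl group. N5 bears a phenyl ring, and that phenyl ring carries, meta to N5, a pyridine ring joined through the carbon next to the pyridine nitrogen. N2, N4 and N8 bear no substituent. N2 and N4 are neighbours in the ring, with N2 bonded to N5 and N4 bonded to C6, while N8 lies between N5 and C6 on the other side of the ring. With C6-N4 and N5-N2 broken, the ring opens into two fragments: the pair N2 and N4, and the chain C6, N8, N5. No bond forms between two atoms that are unbonded in the reactant. The phenyl and pyridine rings are the same on both sides of the arrow, and the methyl group stays on C6. One product is dinitrogen, `[N:4]#[N:2]`, in which N2-N4 is a triple bond. The other is `C[C:6]#[N+:8][N-:5]c1cccc(-c2ccccn2)c1`, an open chain in which C6-N8 is a triple bond, N8 carries a formal positive charge and N5, still bearing the aryl group, carries a formal negative charge. Geometries from B3LYP-D3(BJ)/def2-SVP; on them electronic energies in the gas phase, barriers from the reactant at its lowest located minimum. The barrier of this step: 39.5 kcal/mol at B3LYP-D3(BJ)/def2-SVP; 47.0 kcal/mol at ωB97M-V/def2-TZVP; the move, +7.5 kcal/mol. That move has a median of +7.9 kcal/mol in its class (125 steps computed alike) and runs from +6.8 kcal/mol to +9.0 kcal/mol in eight of ten: this step lies inside that span. What to allow for on a next step of this class computed alike: 1.1 kcal/mol around the barrier at B3LYP-D3(BJ)/def2-SVP with the class's median added, as in eight of ten or more of these steps. On this step itself 39.5 kcal/mol with the median added gives 47.4 kcal/mol, 0.4 kcal/mol from the 47.0 kcal/mol at ωB97M-V/def2-TZVP: within that allowance.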